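`[BH3-:9][NH3+:8].C[C:3](CC1OCCO1)=[O:6]>>[BH2:9][NH2:8].C[C@@H:3](CC1OCCO1)[OH:6]`

`[BH3-:9][NH3+:8].C[C:3](CCC#N)=[O:6]>>[BH2:9][NH2:8].C[C@@H:3](CCC#N)[OH:6]`

The two reactions shown share their class: either one, taken from left to right as drawn, is a transfer of two hydrogens from an amine borane to a carbonyl group.

One group separates the two reactions: the 1,3-dioxolan-2-yl member carries a 1,3-dioxolan-2-yl ring where the cyanomethyl member carries a cyanomethyl group. In both members the left-hand side holds two molecules: the amine borane, with H8 on N8, H9 on B9 and a formal charge on each of N8 and B9, and a ketone whose carbonyl group joins C3 and O6. The right-hand side also holds two molecules: a neutral boron-nitrogen compound, with no formal charge on B9 or N8, and a secondary alcohol with its hydroxyl group on C3. The bonds H8-O6 and H9-C3 are new on the right-hand side, and H8-N8 and B9-H9 are gone. C3-O6 drops to a single bond. The changed group stands on none of the atoms whose bonds change, but on an atom next to one. On each side it is bonded to the methylene carbon attached to C3, so one carbon lies between the group and C3. In the 1,3-dioxolan-2-yl member the point of attachment is the ring carbon between the two ring oxygens of a five-membered ring. In the cyanomethyl member it is a methylene carbon bearing the cyano group.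

Only the level changes; the reaction energies stay electronic and in the gas phase; either member's reaction energy is a difference between the separate, relaxed molecules of the two sides: right-hand side less left-hand side; a difference of 1.0 kcal/mol or less is too close to call; above that, the lower reaction energy is the more negative or less positive one; at neither level is a structure relaxed again: reactants and products stand as optimised at B3LYP-D3(BJ)/def2-SVP.

For the reaction energy at B3LYP/def2-SVP the calculation returns -20.5 kcal/mol for the 1,3-dioxolan-2-yl member and -18.4 kcal/mol for the cyanomethyl member: the 1,3-dioxolan-2-yl member is lower in reaction energy by 2.1 kcal/mol.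

At B3LYP-D3(BJ)/def2-SVP, -21.0 kcal/mol is computed as the reaction energy of the 1,3-dioxolan-2-yl member, -19.0 kcal/mol as that of the cyanomethyl member: a difference of 2.0 kcal/mol, and the 1,3-dioxolan-2-yl member lies lower.

Subtracting the 1,3-dioxolan-2-yl member's reaction energy from the cyanomethyl member's gives the energy of a formal exchange: the cyanomethyl member's reaction forwards, the 1,3-dioxolan-2-yl member's backwards.

The shifts from B3LYP/def2-SVP to B3LYP-D3(BJ)/def2-SVP are -0.5 kcal/mol (the 1,3-dioxolan-2-yl member) and -0.6 kcal/mol (the cyanomethyl member); the difference between the two changes by 0.1 kcal/mol, from +2.1 kcal/mol to +2.0 kcal/mol.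

For 271 pairs from 249 reactions of the class, a pair's difference changes by a median of 0.3 kcal/mol, against 0.5 kcal/mol for a reaction energy alone, both as sizes; in eight pairs out of ten the change is 0.6 kcal/mol or less; 202 pairs can be ranked at B3LYP/def2-SVP, and at B3LYP-D3(BJ)/def2-SVP the ranking is unchanged in 187, reversed in none and lost, as too close, in 15; this pair is part of that count.

If a further pair from the class is to be judged, no correction is applied: the difference at B3LYP/def2-SVP is taken over at B3LYP-D3(BJ)/def2-SVP, and eight times out of ten that misses by 0.6 kcal/mol or less; of the 202 ranked pairs the ranking survives in 187; single reaction energies are shifted more, but less than twice as much: 0.5 kcal/mol against 0.3 kcal/mol in the median; the accuracy of either level is not what these counts test.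

In this pair the difference changes by 0.1 kcal/mol, within the rule's 0.6 kcal/mol; the 1,3-dioxolan-2-yl member stays the lower member, at B3LYP/def2-SVP and at B3LYP-D3(BJ)/def2-SVP.

How often such an estimate holds was counted on some computed cases of the class; for further cases it may hold less often.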